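The ring of atoms in which the bonds change at the saddle point of `C[C:3](C)=[N+:9]=[N-:1].Fc1ccccc1C[C:6]#[CH:7]>>C[C:3]1(C)[N:9]=[N:1][CH:7]=[C:6]1Cc1ccccc1F` has five members: C3, N9, N1, C7 and C6. The step drawn here, read from left to right, is a 1,3-dipolar cycloaddition of a diazo compound to an alkyne. In `C[C:3](C)=[N+:9]=[N-:1]` the central nitrogen N9 carries the formal positive charge and the terminal nitrogen N1 the formal negative charge, while C3, the carbon bound to N9, bears two methyl groups. In `[CH:7]#[C:6]Cc1ccccc1F` the triple bond joins C6 and C7: C7 carries the hydrogen, and C6 carries the methylene carbon of a fluorobenzyl group. The labels show which ends meet. C3-C6 and N1-C7 are the two new bonds, C3-N9 drops to a single bond, and C6-C7 drops to a double bond. The product `C[C:3]1(C)[N:9]=[N:1][CH:7]=[C:6]1Cc1ccccc1F` is a five-membered ring that holds C3 with its two methyl groups, a nitrogen-nitrogen double bond and a carbon-carbon double bond, and the fluorobenzyl group stands on C6.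

The saddle point and the minima on both sides were optimised at B3LYP-D3(BJ)/def2-SVP, and every other level named here is a single point on those structures. How high does the saddle point stand above the complex of the two partners, how far does that number differ from level to level, and how far apart do the two ends of the path lie? Unless the sentence names something else, read every energy as electronic energy at B3LYP-D3(BJ)/def2-SVP in the gas phase and every barrier as measured from the complex of the two partners.

The geometry's own level yields a barrier of 17.0 kcal/mol at B3LYP-D3(BJ)/def2-SVP in the gas phase, in electronic energy, above the complex of the two partners. A single point with another basis set on the same structures yields a barrier of 15.8 kcal/mol at B3LYP-D3(BJ)/6-31G(d)//B3LYP-D3(BJ)/def2-SVP in the gas phase, in electronic energy, above the complex of the two partners. A third basis set yields a barrier of 18.1 kcal/mol at B3LYP-D3(BJ)/def2-TZVP//B3LYP-D3(BJ)/def2-SVP in the gas phase, in electronic energy, above the complex of the two partners. Two further single points keep that third basis set and change the functional. One of them yields a barrier of 16.9 kcal/mol at PBE0-D3(BJ)/def2-TZVP//B3LYP-D3(BJ)/def2-SVP in the gas phase, in electronic energy, above the complex of the two partners. The other yields a barrier of 21.0 kcal/mol at M06-2X/def2-TZVP//B3LYP-D3(BJ)/def2-SVP in the gas phase, in electronic energy, above the complex of the two partners.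

Now the two ends of the path, taken through the levels in the same order. The geometry's own level yields a reaction energy of -50.3 kcal/mol at B3LYP-D3(BJ)/def2-SVP in the gas phase, in electronic energy, between the minima at the two ends of the path. The second basis set yields a reaction energy of -53.9 kcal/mol at B3LYP-D3(BJ)/6-31G(d)//B3LYP-D3(BJ)/def2-SVP in the gas phase, in electronic energy, between the minima at the two ends of the path, and the third yields a reaction energy of -46.6 kcal/mol at B3LYP-D3(BJ)/def2-TZVP//B3LYP-D3(BJ)/def2-SVP in the gas phase, in electronic energy, between the minima at the two ends of the path. The two remaining single points yield a reaction energy of -56.8 kcal/mol at PBE0-D3(BJ)/def2-TZVP//B3LYP-D3(BJ)/def2-SVP in the gas phase, in electronic energy, between the minima at the two ends of the path and a reaction energy of -49.3 kcal/mol at M06-2X/def2-TZVP//B3LYP-D3(BJ)/def2-SVP in the gas phase, in electronic energy, between the minima at the two ends of the path.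

What separates each barrier from the value at the geometry's own level? For the second basis set, going from B3LYP-D3(BJ)/def2-SVP to B3LYP-D3(BJ)/6-31G(d)//B3LYP-D3(BJ)/def2-SVP, in electronic energy in the gas phase, lowers the barrier, counted from the complex of the two partners, by 1.2 kcal/mol. For the third basis set, going from B3LYP-D3(BJ)/def2-SVP to B3LYP-D3(BJ)/def2-TZVP//B3LYP-D3(BJ)/def2-SVP, in electronic energy in the gas phase, raises the barrier, counted from the complex of the two partners, by 1.1 kcal/mol. Turning to the change of functional, going from B3LYP-D3(BJ)/def2-SVP to PBE0-D3(BJ)/def2-TZVP//B3LYP-D3(BJ)/def2-SVP, in electronic energy in the gas phase, moves the barrier, counted from the complex of the two partners, by 0.1 kcal/mol: the two values count as about the same. For the remaining single point, going from B3LYP-D3(BJ)/def2-SVP to M06-2X/def2-TZVP//B3LYP-D3(BJ)/def2-SVP, in electronic energy in the gas phase, raises the barrier, counted from the complex of the two partners, by 4.0 kcal/mol.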